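How much does the barrier of this fragmentation depend on the level of theory I pick?

Let us begin with the structures and come to your question step by step. The reaction as drawn is `[H]/N=[CH:8]/[O:1][CH2:7][C:3]#[N:9]>>[NH:9]=[C:3]=[CH2:7].N=[C:8]=[O:1]`. C8 carries three things: H8, O1 and a nitrogen joined to it by a double bond. O1 links C8 to the methylene carbon C7, and C7 bears the cyano group, made up of C3 and N9. Walk along the chain from H8 through C8, O1, C7 and C3, and you arrive at N9.

Now read the two sides against each other. N9-H8 forms, C8-H8 breaks and O1-C7 breaks. C8-O1 rises to a double bond, C7-C3 rises to a double bond, and C3-N9 drops from a triple to a double bond. One molecule goes in and two come out: `[CH2:7]=[C:3]=[NH:9]` holds C7, C3, N9 and H8, while `N=[C:8]=[O:1]` holds C8 and O1. At the saddle point, the reacting atoms form a ring of six atoms.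

The saddle point and the minima on both sides of it were optimised at B3LYP-D3(BJ)/def2-SVP in the gas phase. Those same geometries were then used for single points at B3LYP/def2-SVP and at ωB97M-V/def2-TZVP.

That leaves three open questions. How high is this saddle point above the reactant minimum? How far does that height differ from one level to another? And how do the two ends of the path compare in energy?

One convention comes before the numbers: unless something else is named, an energy here is an electronic energy at B3LYP-D3(BJ)/def2-SVP in the gas phase, and a barrier is counted from the minimum at the reactant end of the path.

Start with the shift. In electronic energy in the gas phase, the change from B3LYP-D3(BJ)/def2-SVP to ωB97M-V/def2-TZVP//B3LYP-D3(BJ)/def2-SVP raises the barrier, counted from the minimum at the reactant end of the path, by 11.2 kcal/mol.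

Now for the barriers themselves. The barrier in electronic energy above the minimum at the reactant end of the path in the gas phase, always with the saddle point and the minima on both sides as optimised at B3LYP-D3(BJ)/def2-SVP, comes to 55.9 kcal/mol at B3LYP-D3(BJ)/def2-SVP, 56.9 kcal/mol at B3LYP/def2-SVP and 67.1 kcal/mol at ωB97M-V/def2-TZVP.

That leaves the two ends of the path. For the level of the geometry, the calculation arrives at a -2.6 kcal/mol reaction energy in electronic energy between the minima at the two ends of the path at B3LYP-D3(BJ)/def2-SVP in the gas phase. Beside that stands a -3.7 kcal/mol reaction energy in electronic energy between the minima at the two ends of the path at B3LYP/def2-SVP//B3LYP-D3(BJ)/def2-SVP in the gas phase. The remaining level brings a 0.6 kcal/mol reaction energy in electronic energy between the minima at the two ends of the path at ωB97M-V/def2-TZVP//B3LYP-D3(BJ)/def2-SVP in the gas phase.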